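Let us put the step on the board and read the groups first: `CCC[NH2+:4][BH3-:5].C1CC1[N:6]=[CH2:1]>>CCC[NH:4][BH2:5].C1CC1[NH:6][CH3:1]`. N4 carries a propyl chain, holds H4, and is bonded to B5, which holds H5. As drawn, N4 has a formal plus charge and B5 a formal minus charge. On the other partner, N6 carries a cyclopropyl group, and C1 is a plain methylene end, double-bonded to N6. Comparing the two sides, we see that H4-N4 and B5-H5 break, H4-N6 and H5-C1 form, and C1-N6 drops to a single bond. The step drawn here, read from left to right, is a transfer of two hydrogens from an amine borane to an imine.

From the structures one would expect H5 to travel as a hydride to an electrophilic C1 and H4 as a proton to a basic N6. The forecaster reasoned that this complementary pairing should spare the transition state any charge separation. It judged that the effects of the propyl group on the proton and the hydride should roughly cancel. The cyclopropyl group was thought to make N6 a slightly poorer proton acceptor, and the open methylene end was expected to favour hydride delivery. The forecaster concluded that the polar double bond should accept both hydrogens with ease. It reasoned that two strong single bonds to hydrogen and a boron-nitrogen pi bond should outweigh what is lost. It expected the step to release energy.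

Now we need a convention: the level is ωB97M-V/def2-TZVP//B3LYP-D3(BJ)/def2-SVP in the gas phase, the energies are given in electronic energy and a barrier is counted from the separated molecules, unless something else is named. The calculation puts the saddle point at a barrier of 15.1 kcal/mol at ωB97M-V/def2-TZVP//B3LYP-D3(BJ)/def2-SVP in the gas phase, in electronic energy, above the separated molecules. The blind forecast of 16.0 kcal/mol for the barrier in electronic energy above the separated molecules at ωB97M-V/def2-TZVP//B3LYP-D3(BJ)/def2-SVP in the gas phase was 0.9 kcal/mol too high, which counts as a hit.

We now walk through the kinds of energy. The first stop is a barrier of 13.5 kcal/mol at ωB97M-V/def2-TZVP//B3LYP-D3(BJ)/def2-SVP in the gas phase, in electronic energy with zero-point energy, above the separated molecules. Then comes a barrier of 12.8 kcal/mol at ωB97M-V/def2-TZVP//B3LYP-D3(BJ)/def2-SVP in the gas phase, in enthalpy, above the separated molecules.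

The free energy of activation is the gap in Gibbs free energy between the transition state and the chosen starting point. Our first value of it is a barrier of 25.7 kcal/mol at ωB97M-V/def2-TZVP//B3LYP-D3(BJ)/def2-SVP in the gas phase, in free energy (harmonic, 1 atm), above the separated molecules. Next on the board we write a barrier of 26.7 kcal/mol at ωB97M-V/def2-TZVP//B3LYP-D3(BJ)/def2-SVP in the gas phase, in free energy (low modes after Grimme, 1 atm), above the separated molecules. The standard state is the last thing we vary, and here we have a barrier of 23.8 kcal/mol at ωB97M-V/def2-TZVP//B3LYP-D3(BJ)/def2-SVP in the gas phase, in free energy (harmonic, 1 M), above the separated molecules. Its partner is a barrier of 24.8 kcal/mol at ωB97M-V/def2-TZVP//B3LYP-D3(BJ)/def2-SVP in the gas phase, in free energy (low modes after Grimme, 1 M), above the separated molecules.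

So far we have stood at the separated molecules. The other zero is the complex that the two partners form. From there we write a barrier of 24.8 kcal/mol at ωB97M-V/def2-TZVP//B3LYP-D3(BJ)/def2-SVP in the gas phase, in electronic energy, above the complex of the two partners. The same saddle point also carries a barrier of 23.4 kcal/mol at ωB97M-V/def2-TZVP//B3LYP-D3(BJ)/def2-SVP in the gas phase, in free energy (harmonic, 1 atm), above the complex of the two partners.

What about the gap between the two zeros themselves? Counted from the complex of the two partners the barrier in electronic energy at B3LYP-D3(BJ)/def2-SVP in the gas phase is 12.6 kcal/mol higher than counted from the separated molecules. One caution: in a basis of this size each partner borrows the other's basis functions once the two are close, which lowers the complex and the transition state by a few kcal/mol against the separated molecules (basis-set superposition).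

Where does the step lead? The step has a reaction energy of -23.1 kcal/mol at ωB97M-V/def2-TZVP//B3LYP-D3(BJ)/def2-SVP in the gas phase, in electronic energy, between the minima at the two ends of the path. The geometry level gives a reaction energy of -22.7 kcal/mol at B3LYP-D3(BJ)/def2-SVP in the gas phase, in electronic energy, between the minima at the two ends of the path. The calculation also gives a reaction energy of -28.6 kcal/mol at ωB97M-V/def2-TZVP//B3LYP-D3(BJ)/def2-SVP in the gas phase, in electronic energy, between the separate, relaxed molecules of the two sides. The blind forecast of -21.0 kcal/mol for the reaction energy in electronic energy between the separate, relaxed molecules of the two sides at ωB97M-V/def2-TZVP//B3LYP-D3(BJ)/def2-SVP in the gas phase was 7.6 kcal/mol too high.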